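Step to work through, `N=[C:9]=[CH2:7].OC[CH2:2][NH2:3]>>[H]/N=[CH:9]/[CH3:7].[H]/[N:3]=[CH:2]/CO`: make C9-H2 and C7-H3, break C2-H2 and N3-H3. In this step two carbon-hydrogen bonds form, a carbon-hydrogen bond breaks, a hydrogen-nitrogen bond breaks, a carbon-nitrogen single bond becomes a double bond and a carbon-carbon double bond becomes a single bond; the steps of its class, steps that start from two molecules, taken from a public data set and computed anew, all share this pattern of bonds between the same elements. For the class it counts which bonds change and which of them share an atom, nothing else in the molecules; no member has more than 10 non-hydrogen atoms. One molecule is the parent ketenimine. Its C9 is the middle carbon, with a double bond to an unlabelled nitrogen that carries one hydrogen and a double bond to C7, a methylene end with two hydrogens. The other molecule is aminoethanol. Its C2 bears H2, one further hydrogen and a hydroxymethyl group, and has a single bond to N3, which bears H3 and one further hydrogen. C2 and N3 are neighbours, as are C7 and C9. C2-H2 and C9-H2 share H2, and N3-H3 and C7-H3 share H3. At the saddle point the reacting atoms form a ring of six atoms. C2-N3 rises to a double bond, and C7-C9 drops to a single bond. The products are two imines. In one, C7 is now a methyl carbon holding the former H3, and C9 bears the former H2 beside its double bond to nitrogen. In the other, N3 bears one hydrogen, and C2 bears one hydrogen and the hydroxymethyl group. The two barriers told here count from the separated molecules; in this class two molecules meet at the saddle point; all at B3LYP-D3(BJ)/def2-SVP in the gas phase, the geometries and harmonic frequencies too. The zero-point energy is the vibrational energy left at absolute zero; the saddle point's share less the starting point's is added to the electronic barrier. For this step the calculation gives 40.1 kcal/mol in electronic energy and 36.5 kcal/mol with zero-point energy: its correction is -3.6 kcal/mol. -3.2 kcal/mol is the median correction over 51 of the class's steps, and -3.7 kcal/mol to -2.8 kcal/mol holds four in five of them; the step told here lies inside that range. With 3.2 kcal/mol taken off, the electronic barrier met the barrier with zero-point energy within 0.5 kcal/mol in at least four of five counted steps; the same serves for a further step of the class. For this step the median correction gives 36.9 kcal/mol, the computed barrier 36.5 kcal/mol: a gap of 0.4 kcal/mol, inside the margin.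

How often such an estimate holds was counted on some computed cases of the class; for further cases it may hold less often.

B3LYP-D3(BJ)/def2-SVP puts this step's electronic barrier too low: on the same geometries ωB97M-V/def2-TZVP gives 50.8 kcal/mol.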